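A: Read the structures as drawn: `C(Nc1ncc(nc1)C#N)(N1CCCc2c1nc([CH:1]=[O:8])cc2)=O.N1(C)[C:4]N(C(=C1C)C)C.CO>>C1Cc2c(nc([C@@H:1]([O-:8])[c:4]3n(C)c(C)c(C)[n+]3C)cc2)N(C1)C(Nc1cnc(cn1)C#N)=O.CO`. C1 is the aldehyde carbon, double-bonded to O8, and it sits on a pyridine ring carbon next to the ring nitrogen. C4 is the divalent carbon of the tetramethylimidazolylidene, flanked by two nitrogens that each carry a methyl group.

B: What has to change?

A: C1-C4 forms, and C1-O8 becomes single. In the product O8 bears a formal negative charge and a ring nitrogen a formal positive one. What happens here is an addition of an N-heterocyclic carbene to an aldehyde, with methanol beside the oxygen.

B: What would one expect from the structures alone?

A: The forecaster reasoned that the four methyl donors made the carbene very nucleophilic. It thought the pyridine ring should activate the aldehyde, and both factors should favour a low intrinsic barrier.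

B: And against that?

A: Charges should separate in the gas phase with nothing to stabilise them. The forecaster assumed that the methanol hydroxyl group or the urea hydrogen would be bound to the carbene lone pair in the reactants. That contact would have to be weakened, which should add to the barrier.

B: And the forming bond?

A: The forecaster expected that bond at the transition state to be longer than the final single bond, but it should lie inside van der Waals contact.

B: What does the optimised structure have?

A: The transition state shows a C1-C4 distance of 2.23 Å at the transition state, beside a C1-C4 separation of 1.54 Å at the path's end. As to this distance, the blind forecast of 2.10 Å for C1-C4 at the saddle is 0.13 Å shorter than the calculated value. The bond orders are Wiberg's, by GFN2-xTB. The same structure has a bond order of 0.30 for C1-C4 in the transition state and a bond order of 1.65 for C1-O8.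

B: What is the barrier?

A: The source of geometries and energies is the neural network potential OrbMol v2. The potential mimics ωB97M-V/def2-TZVPD. Electronic energies were corrected by a small network trained on like steps at the potential's target DFT level. Counting starts at the minimum on the reactant side, with gas-phase electronic energy; in that minimum the molecules form a single complex. The step has a 3.9 kcal/mol barrier. The blind forecast of 8.0 kcal/mol for the barrier lies 4.1 kcal/mol over the calculated value. The start is one located arrangement of the partners, in one conformer, which need not be the lowest.

B: And the energy of the product side?

A: The calculation returns a reaction energy of -9.8 kcal/mol from start to end of the path, the products lying together as one complex. The drawing leaves out a hydrogen bond from a hydroxyl hydrogen of the methanol to O8, present at all three points.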